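The bonds to be made and broken are read off the reaction as drawn: `COC[N:8]=[N+:4]=[N-:9].CCC(=O)/[CH:1]=[CH:5]/C>>CCC(=O)[C@@H:1]1[N:9]=[N:4][N:8](COC)[C@H:5]1C`. Two bonds form, N8-C5 and N9-C1, and no bond breaks outright. N8 is the azide nitrogen that carries the methoxymethyl group, N9 is the terminal nitrogen, and N4 stands between them. C1 is the alkene carbon that carries the ketone group, and C5 is the alkene carbon that carries the methyl group. What else has to change? C5-C1 drops to a single bond, and N8-N4 drops to a single bond. The product holds a ring of five atoms: C1, N9, N4, N8 and C5. As drawn, from left to right, this step is a 1,3-dipolar cycloaddition of an azide to an alkene.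

The saddle point and the minima on both sides were optimised at B3LYP-D3(BJ)/def2-SVP, and every other level here is a single point on those structures. At the saddle point the reacting atoms form a ring of five atoms, in the s-cis form: the non-reacting carbonyl group on C1 has its oxygen on the same side of its bond to C1 as the double bond C5-C1. Three things have to be known. How high is the barrier at the level that produced these structures? What do the other levels give for this saddle point? How far does each of those numbers stand from the first one?

Unless the sentence names something else, read every energy as electronic energy at B3LYP-D3(BJ)/def2-SVP in the gas phase and every barrier as measured from the separated molecules. For the step as optimised, the calculation finds a 7.3 kcal/mol barrier above the separated molecules, in electronic energy at B3LYP-D3(BJ)/def2-SVP in the gas phase. The next single point brings an 11.4 kcal/mol barrier above the separated molecules, in electronic energy at M06-2X/6-31G(d)//B3LYP-D3(BJ)/def2-SVP in the gas phase. The remaining single point brings a 10.9 kcal/mol barrier above the separated molecules, in electronic energy at ωB97X-D/def2-SVP//B3LYP-D3(BJ)/def2-SVP in the gas phase.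

Now the two ends of the step. The product `CCC(=O)[C@@H]1N=NN(COC)[C@H]1C` stands against its reactants with a reaction energy of -28.6 kcal/mol between the separate, relaxed molecules of the two sides, in electronic energy at B3LYP-D3(BJ)/def2-SVP in the gas phase. For these two ends, the next single point brings a reaction energy of -34.8 kcal/mol between the separate, relaxed molecules of the two sides, in electronic energy at M06-2X/6-31G(d)//B3LYP-D3(BJ)/def2-SVP in the gas phase. The remaining one brings a reaction energy of -35.5 kcal/mol between the separate, relaxed molecules of the two sides, in electronic energy at ωB97X-D/def2-SVP//B3LYP-D3(BJ)/def2-SVP in the gas phase.

That leaves the third question, the distance of each barrier from the one at the optimisation level. Going from B3LYP-D3(BJ)/def2-SVP to M06-2X/6-31G(d)//B3LYP-D3(BJ)/def2-SVP, in electronic energy in the gas phase, raises the barrier, counted from the separated molecules, by 4.1 kcal/mol. For the remaining single point, going from B3LYP-D3(BJ)/def2-SVP to ωB97X-D/def2-SVP//B3LYP-D3(BJ)/def2-SVP, in electronic energy in the gas phase, raises the barrier, counted from the separated molecules, by 3.6 kcal/mol. Outside that comparison, ωB97M-V/def2-TZVP, which benchmarks usually find more accurate, gives this step a barrier of 14.2 kcal/mol and a reaction energy of -30.5 kcal/mol on the same geometries.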